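`COc1cccc([C:9]2=[CH:8][CH2:1][C:4](=[O:6])[C@H:7]2C)c1`

C1-C4, C7-C4, C1-C8, C9-C7, C4-O6 and C8-C9 are the bonds you have to keep your eye on in this reaction: `COc1cccc([C:9]2=[CH:8][CH2:1][C:4](=[O:6])[C@H:7]2C)c1>>COc1cccc(/[C:9]([CH:8]=[CH2:1])=[CH:7]/C)c1.[C-:4]#[O+:6]`. As drawn, from left to right, this step is a cheletropic loss of carbon monoxide from a cyclic ketone to a diene.

What are you looking at on the left? A five-membered ring of carbon atoms, running C1, C4, C7, C9, C8 and back to C1. C4 is the ketone carbon and carries O6 as its carbonyl oxygen. C1 is a methylene group between C4 and C8. C7 bears one hydrogen and a methyl group, and it is a stereocentre. C9 and C8 share the double bond of the ring: C8 bears one hydrogen, and C9 bears a benzene ring with a methoxy group meta to the point of attachment.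

Which bonds go? Two, and both sit at the ketone carbon: C1-C4 breaks and C7-C4 breaks. Does anything form between atoms that were apart? No: every other change is one of bond order between atoms already joined. C1-C8 rises to a double bond, C9-C7 rises to a double bond, and C8-C9 drops to a single bond. C4-O6 rises to a triple bond.

And what do you have on the right? The ring is gone. In its place stands an open-chain diene with a methylene end at C1. C7 is no longer a stereocentre, and across the C9-C7 double bond the methyl group stands opposite the benzene ring. Beside the diene, C4 and O6 are carbon monoxide.

Both barriers are electronic energies in the gas phase, counted from the reactant at its lowest located minimum, on geometries from B3LYP-D3(BJ)/def2-SVP. -0.6 kcal/mol: by so much this step's barrier moves from B3LYP/def2-SVP, 58.6 kcal/mol, to B3LYP-D3(BJ)/def2-SVP, 58.0 kcal/mol. The 378 steps of its class computed alike show -1.1 kcal/mol in the median for that change, eight of ten between -1.8 kcal/mol and -0.6 kcal/mol: this step lies at the upper edge of that span. The barrier at B3LYP/def2-SVP with the class's median added came within 0.7 kcal/mol of the barrier at B3LYP-D3(BJ)/def2-SVP in eight of ten or more of these steps: allow for as much on a next step of the class. Tried on this step: 57.5 kcal/mol expected, 58.0 kcal/mol found at B3LYP-D3(BJ)/def2-SVP: off by 0.5 kcal/mol, inside the allowance.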